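Let us start with what stands on the board. The first molecule is `o1[cH:9][cH:7][cH:6][cH:4]1`, a five-membered ring with one oxygen. C9 and C4 are the two carbons next to that oxygen, and C7 and C6 are the two carbons at the back of the ring. The second molecule is `O=[N+]([O-])/[CH:1]=[CH:8]/C(F)(F)F`. Its double bond is C1-C8, with the nitro group on C1 and the trifluoromethyl group on C8, and the two groups are drawn trans to each other.

What has to happen is the same whichever way we go. C9-C1 forms and C4-C8 forms. C9-C7 drops to a single bond, C6-C4 drops to a single bond, and C1-C8 drops to a single bond, while C7-C6 rises to a double bond. The reacting atoms form a ring of six atoms at the transition state, and the product is a bicycle with the oxygen as its bridge. The whole change reads `o1[cH:9][cH:7][cH:6][cH:4]1.O=[N+]([O-])/[CH:1]=[CH:8]/C(F)(F)F>>O=[N+]([O-])[C@@H:1]1[C@@H:9]2O[C@@H:4]([CH:6]=[CH:7]2)[C@H:8]1C(F)(F)F`.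

Where is the fork, then? The bonds give us none. The two paths go by the names exo and endo, and they end in two products that have the same connections and differ at the stereocentres: `O=[N+]([O-])[C@H]1[C@H](C(F)(F)F)[C@@H]2C=C[C@H]1O2` for exo and `O=[N+]([O-])[C@H]1[C@H](C(F)(F)F)[C@H]2C=C[C@@H]1O2` for endo.

Before we look at any number, we write down what one would expect from the drawings alone. The forecaster reasoned that the trans alkene would have to put one of its two groups over the ring carbons and the other outward. The forecaster pictured the endo path with the nitro group over the C6-C7 side, where it might pick up some extra orbital contact. It thought that the exo path would push the fluorines of the trifluoromethyl group against the ring oxygen and that same side, but it was mistaken about the oxygen: on the exo path that group lies on the side away from the oxygen. The forecaster argued that the endo path would have the lower barrier.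

Now we need energies, and we fix the convention once: what follows is electronic energy at ωB97M-V/def2-TZVP on geometries from B3LYP-D3(BJ)/def2-SVP in the gas phase wherever nothing else is named, with each barrier counted from the separated molecules. On the matter of the two barriers, the blind forecast that the endo path would have the lower barrier does not hold: the barrier in electronic energy above the separated molecules at ωB97M-V/def2-TZVP//B3LYP-D3(BJ)/def2-SVP in the gas phase on the exo path, 12.0 kcal/mol, and that on the endo path, 11.5 kcal/mol, are about the same. Set side by side, the barrier in electronic energy above the separated molecules at ωB97M-V/def2-TZVP//B3LYP-D3(BJ)/def2-SVP in the gas phase of the endo path and that of the exo path lie 0.5 kcal/mol apart, which counts as about the same. We write under it, in capitals if you like, that the endo path and the exo path lie too close to name a winner.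

Next we ask what the two saddle points look like, beginning with the new bonds. In the optimised exo structure, C9-C1 at the exo transition state, 2.27 Å, is longer than C4-C8, 1.99 Å. Turning to the other one, C4-C8 at the endo transition state, 2.01 Å, is shorter than C9-C1, 2.26 Å. Lengths are one way to ask how far a bond has come, and bond orders are another; for these, the bond orders are of Wiberg's kind, in the IAO basis, at B3LYP-D3(BJ)/def2-SVP. By that count, at the exo transition state, C9-C1 is less advanced than C4-C8. For the place of the saddle point along the way from reactants to product, the calculation finds that the transition state is central in both paths. And when we lay the two structures over each other, the two paths are about the same in the C9-C1 distance, the C4-C8 distance, the share of its change in bond order that C9-C1 has made and the share of its change in bond order that C4-C8 has made, all at the transition state.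

What about the far side of the hill, the two bicyclic products? There the reaction energy in electronic energy between the separate, relaxed molecules of the two sides at ωB97M-V/def2-TZVP//B3LYP-D3(BJ)/def2-SVP in the gas phase on the exo path, -20.0 kcal/mol, and that on the endo path, -20.7 kcal/mol, are about the same.

One more line on the board, for the energies that come with the geometries themselves: the barrier in electronic energy above the separated molecules at B3LYP-D3(BJ)/def2-SVP in the gas phase on the exo path, 8.1 kcal/mol, and that on the endo path, 7.5 kcal/mol, are about the same.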